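`N#C[C:5]([CH:6]=[C:7]=N)=[CH2:2].[H][H]`

Look at the ring before anything else. At the transition state the reacting atoms form a ring of six atoms: Ha, Hb, C2, C5, C6 and C7. Four of them come from the carbon chain of `N#C[C:5]([CH:6]=[C:7]=N)=[CH2:2]`, the other two from `[H][H]`. The product is `[H]/N=[CH:7]\[CH:6]=[C:5](\C#N)[CH3:2]`.

What does the chain look like as drawn? C2 is a methylene end, double-bonded to C5. C5 carries the cyano group and is joined by a single bond to C6. C6 in turn is double-bonded to C7, and C7 is double-bonded to a nitrogen that lies outside the ring. Now read off what has to happen. C2-Hb forms and C7-Ha forms, one at each end of the chain. Ha-Hb breaks. Inside the chain, C2-C5 drops to a single bond, C5-C6 rises to a double bond, and C6-C7 drops to a single bond. In the product you find a methyl group at C2 and a new hydrogen at C7.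

That leaves you with three questions. Where do the atoms stand at the two ends of the stretch in which the bonds change? Do the two new bonds to carbon change together or one after the other? And how high is the barrier?

Two conventions are needed for what comes next. For the energies, barriers are counted from the complex of the two partners; unless something else is named they are given in electronic energy, in the gas phase, at B3LYP-D3(BJ)/def2-SVP. For the bonds, by bond order is meant the Wiberg bond order in the IAO basis, by charge the IAO charge.

Start at the reactant end and look at the two hydrogens and at the carbon that each of them faces. In the calculation, at 3% of the stretch of the path in which the bonds change the electronic energy at B3LYP-D3(BJ)/def2-SVP in the gas phase is 12.7 kcal/mol above the complex of the two partners, with C2-Hb at 2.08 Å (bond order 0.05), C7-Ha at 2.09 Å (0.04), Ha-Hb at 0.78 Å (0.92).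

What do you watch from here on? Keep your eye on the same three contacts: the two distances from hydrogen to carbon and the distance between the two hydrogens. Move past the top of the path to the product side and read them again. There, at 74% of that stretch the energy is 17.4 kcal/mol, with C2-Hb at 1.41 Å (bond order 0.63), C7-Ha at 1.38 Å (0.61), Ha-Hb at 1.14 Å (0.24).

Now the question about the two ends of the chain. One hydrogen goes to the methylene carbon, the other to the carbon next to nitrogen, so the two ends are different as drawn. Does one of them take its hydrogen ahead of the other? Followed over the whole computed path, along the path C2-Hb and C7-Ha change together.

How high is the top? The path itself has a barrier in electronic energy above the complex of the two partners at B3LYP-D3(BJ)/def2-SVP in the gas phase that comes to 26.5 kcal/mol. On the same geometries, the second method yields a barrier in electronic energy above the complex of the two partners at ωB97M-V/def2-TZVP//B3LYP-D3(BJ)/def2-SVP in the gas phase that comes to 32.0 kcal/mol.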